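`CC[N:2]=[N+:9]=[N-:3].COC(=O)CC[C:4]#[CH:1]>>CC[n:2]1[n:9][n:3][cH:1][c:4]1CCC(=O)OC`

`CC[N:2]=[N+:9]=[N-:3].c1cc(C[C:4]#[CH:1])co1>>CC[n:2]1[n:9][n:3][cH:1][c:4]1Cc1ccoc1`

Each of the two reactions drawn here, read from left to right, is a 1,3-dipolar cycloaddition of an azide to an alkyne.

The single change between the two structures is one group: the (methoxycarbonyl)methyl member bears a (methoxycarbonyl)methyl group at the position where the 3-furyl member bears a 3-furyl group. In both, this group is bonded to a methylene carbon, and that methylene carbon is bonded to C4: one carbon lies between the group and the reacting atom. The (methoxycarbonyl)methyl group is a methylene carbon bearing a methyl ester; the 3-furyl group is a furan ring of four carbons and one oxygen, attached through a ring carbon that is not bonded to the oxygen. The other partner is the same in both: ethyl azide, with the ethyl group on N2, N9 in the centre of the chain of three nitrogens and N3 at its end. Each alkyne is terminal: C1 carries a hydrogen and C4 carries the side chain. Two bonds form, N2-C4 and N3-C1. No bond breaks: N2-N9, N9-N3 and C4-C1 remain as bonds of the new ring. Each product is a triazole, its ring of five atoms holding three adjacent nitrogens and two carbons. The ethyl group and the side chain stand on neighbouring ring atoms, N2 and C4, and C1 keeps its hydrogen.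

Gaps of 1.0 kcal/mol or less are left uncalled; one set of geometries, from B3LYP-D3(BJ)/def2-SVP, serves both levels; a barrier means, for both members, the height above the separated molecules; the kind of energy and the medium stay the same throughout: electronic energy, in the gas phase. For the (methoxycarbonyl)methyl member the barrier at M06-2X/def2-TZVP is 22.1 kcal/mol, for the 3-furyl member it is 20.9 kcal/mol; between the two lies a gap of 1.2 kcal/mol, the 3-furyl member being the lower. The (methoxycarbonyl)methyl member comes to a barrier of 19.2 kcal/mol at ωB97M-V/def2-TZVP, the 3-furyl member to one of 18.1 kcal/mol: the two lie 1.1 kcal/mol apart, and the 3-furyl member has the lower barrier. The change from M06-2X/def2-TZVP to ωB97M-V/def2-TZVP moves the (methoxycarbonyl)methyl member's barrier by -2.9 kcal/mol and the 3-furyl member's by -2.8 kcal/mol: the gap (the 3-furyl member's barrier less the (methoxycarbonyl)methyl member's) goes from -1.2 kcal/mol to -1.1 kcal/mol and so moves by 0.1 kcal/mol. Taking the counted pairs of the class together, 420 pairs of 327 reactions, barriers move by 2.6 kcal/mol in the median, gaps by 0.1 kcal/mol, each taken without its sign; in eight of ten pairs the gap moves by 0.3 kcal/mol at most; the order that is called at M06-2X/def2-TZVP, in 229 pairs, stands at ωB97M-V/def2-TZVP in 217, is turned round in none and is too close to call in 12; this pair is among those counted. Turning to a further pair of the class, the gap at M06-2X/def2-TZVP carries over to ωB97M-V/def2-TZVP as it is, within 0.3 kcal/mol in eight cases of ten; a single barrier is another matter: its median move, 2.6 kcal/mol, is at least twice the gap's, 0.1 kcal/mol; what is counted is what the change of level does to a pair's gap, not the error of either level. Worked on this pair: a move of 0.1 kcal/mol, within the allowance of 0.3 kcal/mol; and the order stands: the lower barrier is the 3-furyl member's at M06-2X/def2-TZVP and at ωB97M-V/def2-TZVP.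

How often such an estimate holds was counted on some computed cases of the class; for further cases it may hold less often.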